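`O[C:7](O)=[O:1].C[CH:5]=[CH2:9]`

Two hydroxyl groups sit on C7 of carbonic acid, next to its double bond to O1, while propene carries a methyl group on C5 and two hydrogens on C9, its methylene end: `O[C:7](O)=[O:1].C[CH:5]=[CH2:9]>>C[C@H:5]1[C:7](O)(O)[O:1][CH2:9]1`. The class of this step gathers steps that start from two molecules, drawn from a public data set and recomputed alike, in each of which, as here, a carbon-carbon bond forms, a carbon-oxygen bond forms, a carbon-carbon double bond becomes a single bond and a carbon-oxygen double bond becomes a single bond. The sorting looks at the changing bonds and at which of them share an atom, at nothing beyond in the molecules; the members hold up to 10 non-hydrogen atoms. Both molecules are drawn neutral, and each brings one double bond to the step. C5, which also holds one hydrogen, is the alkene carbon that meets the carbonyl carbon, and C5-C7 forms. The methylene end meets the carbonyl oxygen, and C9-O1 forms. C5-C9 drops to a single bond, and C7-O1 drops to a single bond. At the saddle point the reacting atoms form a ring of four atoms. New in the product is an oxetane ring: C7 now bears both hydroxyl groups beside the ring oxygen O1, C9 is a ring methylene bound to O1, and C5, with its methyl group and hydrogen, is a stereocentre drawn in one configuration. On geometries from B3LYP-D3(BJ)/def2-SVP throughout: electronic energies in the gas phase, with barriers from the separated molecules. This step's barrier reads 62.2 kcal/mol at B3LYP-D3(BJ)/def2-SVP and 63.9 kcal/mol at ωB97M-V/def2-TZVP, a move by +1.7 kcal/mol. Its class, 193 steps computed alike, has a median of +1.0 kcal/mol for that change, with eight of ten from -0.5 kcal/mol to +3.1 kcal/mol: this step lies inside that span. A median move of +1.0 kcal/mol is less than the scatter around it: the allowance counts for more than the median; take the barrier at B3LYP-D3(BJ)/def2-SVP of a next step computed alike and add the median of its class; the barrier at ωB97M-V/def2-TZVP should lie within 2.1 kcal/mol of that: of the steps counted, eight of ten or more bear that out. This step's own barriers, 62.2 kcal/mol at B3LYP-D3(BJ)/def2-SVP and 63.9 kcal/mol at ωB97M-V/def2-TZVP, differ by 1.7 kcal/mol; with the median added the sum reads 63.2 kcal/mol and misses by 0.7 kcal/mol: within the allowance. The 193 steps counted include this step.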